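Two bonds have to be made in `Cl[C:4]([CH:2]=[CH2:5])=[CH2:8].C[CH:6]=[S:7]>>C[C@@H:6]1[CH2:8][C:4](Cl)=[CH:2][CH2:5][S:7]1`: C8-C6 and C5-S7. The drawing shows no atom leaving either molecule; the new bonds are paid for by the double bonds. C6-S7 drops to a single bond, C8-C4 drops to a single bond, and C2-C5 drops to a single bond. C4-C2 rises to a double bond, and C4 keeps its chlorine. C8, the methylene end attached to the chlorine-bearing carbon, ends up bonded to the thiocarbonyl carbon C6, which carries the methyl group. C5, the other methylene end, ends up bonded to sulfur. The product ring holds six atoms, in the sequence S7, C5, C2, C4, C8, C6. As drawn, from left to right, this step is a hetero-Diels-Alder reaction of a diene with a thiocarbonyl compound. The saddle point considered here has the endo shape, with methyl as the reference group.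

Reading the structures settles which atoms connect, and it leaves the energies open. How high does the saddle point stand above the two separated molecules? How far does that number move when the same geometries are evaluated at other levels? And where does the step end?

For the energies, unless something else is named, an energy here is an electronic energy at ωB97M-V/def2-TZVP on geometries from B3LYP-D3(BJ)/def2-SVP in the gas phase and a barrier is counted from the separated molecules. On that footing, the calculation arrives at a barrier that comes to 10.2 kcal/mol in electronic energy above the separated molecules at ωB97M-V/def2-TZVP//B3LYP-D3(BJ)/def2-SVP in the gas phase.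

Holding the structures fixed and exchanging only the method of evaluation turns this one saddle point into several quoted numbers. With the saddle point and the minima on both sides kept as optimised at B3LYP-D3(BJ)/def2-SVP, the barrier in electronic energy above the separated molecules in the gas phase comes to 3.8 kcal/mol at B3LYP-D3(BJ)/def2-SVP, 6.6 kcal/mol at B3LYP-D3(BJ)/def2-TZVP, 2.8 kcal/mol at PBE0-D3(BJ)/def2-SVP, 9.9 kcal/mol at ωB97X-D/6-311+G(d,p) and 10.2 kcal/mol at ωB97M-V/def2-TZVP.

Each alternative can also be set against the level that produced the geometries. One comparison keeps the functional and changes the basis set: in electronic energy in the gas phase, the change from B3LYP-D3(BJ)/def2-SVP to B3LYP-D3(BJ)/def2-TZVP//B3LYP-D3(BJ)/def2-SVP raises the barrier, counted from the separated molecules, by 2.8 kcal/mol. Another keeps the basis set and changes the functional: in electronic energy in the gas phase, the change from B3LYP-D3(BJ)/def2-SVP to PBE0-D3(BJ)/def2-SVP//B3LYP-D3(BJ)/def2-SVP moves the barrier, counted from the separated molecules, by 1.0 kcal/mol: the two values count as about the same. A third changes both: in electronic energy in the gas phase, the change from B3LYP-D3(BJ)/def2-SVP to ωB97X-D/6-311+G(d,p)//B3LYP-D3(BJ)/def2-SVP raises the barrier, counted from the separated molecules, by 6.1 kcal/mol.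

There remains the far end of the path, the closed ring.

The step has a -35.9 kcal/mol reaction energy in electronic energy between the minima at the two ends of the path at B3LYP-D3(BJ)/def2-SVP in the gas phase.

The path shows a -39.6 kcal/mol reaction energy in electronic energy between the minima at the two ends of the path at ωB97M-V/def2-TZVP//B3LYP-D3(BJ)/def2-SVP in the gas phase.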